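Which bonds have to be made and which broken, label by label, can be read off the reaction as drawn: `CCC[n:3]1[n:2][n:1][c:5](-c2ccccc2)[n:8]1>>CCC[N-:3][N+:8]#[C:5]c1ccccc1.[N:2]#[N:1]`. As drawn, from left to right, this step is a loss of dinitrogen from a 2,5-disubstituted tetrazole to a nitrile imine. The starting material is one molecule, `CCC[n:3]1[n:2][n:1][c:5](-c2ccccc2)[n:8]1`, and its core is a five-membered ring of four nitrogen atoms and one carbon atom. Walking round the ring, N3 is bonded to N2, N2 to N1, N1 to C5, C5 to N8, and N8 back to N3. N3 carries an unbranched propyl chain, C5 carries a phenyl ring, and N2, N1 and N8 carry no substituent. The two substituted ring atoms are separated by N8 on one side and by the pair N2 and N1 on the other. Two ring bonds have to break, C5-N1 and N3-N2. They are the two bonds that tie the pair N2 and N1 into the ring, one at each end of that pair. The other two changes lie in bonds that stay in place: N2-N1 rises to a triple bond, and C5-N8 rises to a triple bond. No bond forms between atoms that were apart in the reactant. The link between N3 and N8 stays, and neither the propyl chain nor the phenyl ring has a bond that changes. One molecule gives two: `[N:2]#[N:1]`, which is the pair N2 and N1 on its own, and `CCC[N-:3][N+:8]#[C:5]c1ccccc1`, an open chain with the five-membered ring gone. New in that chain are the formal charges: N8, now between C5 and N3, bears the positive one, and N3, bonded to the propyl chain and N8, bears the negative one. C5 now has two neighbours, N8 and the phenyl ring. Both barriers count from the minimum at the reactant end of the path, at B3LYP-D3(BJ)/def2-SVP, with geometries and harmonic frequencies of that level, as an ideal gas at 298.15 K and 1 atm; in this class one molecule passes through the saddle point. The Gibbs free energy of activation is the electronic barrier plus the changes in zero-point energy and thermal enthalpy, plus the entropy term, which is minus the temperature times the change in entropy. A correction of -4.5 kcal/mol leads from 44.3 kcal/mol in electronic energy to 39.8 kcal/mol in free energy. One molecule keeps its translation and nearly all its rotation: the entropy term alone comes to -1.4 kcal/mol. Over 56 counted reactions of the class: a median of -4.3 kcal/mol, -4.9 kcal/mol to -3.9 kcal/mol for four in five; here it lies inside that range. For a further reaction of the class: its electronic barrier less 4.3 kcal/mol, margin 0.6 kcal/mol: enough in at least four of five counted reactions. Here: 44.3 kcal/mol less 4.3 kcal/mol leaves 40.0 kcal/mol, against 39.8 kcal/mol computed: 0.2 kcal/mol apart, inside the margin.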